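Take the ring of five reacting atoms at the saddle point of this reaction, the ring in which the bonds change: `Cl[C:5]#[N+:7][O-:8].CO[C:6]1=[CH:2]CCCC1=O>>CO[C@@:6]12C(=O)CCC[C@@H:2]1[C:5](Cl)=[N:7][O:8]2`. Which atoms are they? Three come from the chlorinated nitrile oxide `[O-:8][N+:7]#[C:5]Cl`: C5, which carries the chlorine, then N7, then O8. As drawn, C5 is triply bonded to N7, N7 bears a formal positive charge, and O8 bears a formal negative charge. So this partner has a carbon end and an oxygen end, with N7 between them.

The other two atoms come from `CO[C:6]1=[CH:2]CCCC1=O`, a six-membered ring, and they are C6 and C2, the two ends of its carbon-carbon double bond. What is attached to them? C6 carries the methoxy group and is joined to the ketone carbon. C2 carries one hydrogen and is joined to a methylene carbon of the ring.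

Now read the product, `CO[C@:6]12[O:8][N:7]=[C:5](Cl)[C@H:2]1CCCC2=O`. Which ends have met? C5 is bonded to C2, and O8 is bonded to C6, so two new bonds form in this step, one at each end of the old double bond. What becomes of the multiple bonds? C2-C6 drops to a single bond, and the new ring shares it with the six-membered ring. C5 keeps its chlorine and stays bonded to N7, now by a double bond. The formal charges on N7 and O8 are gone from the drawing, and O8-N7 is drawn as a single bond on both sides. C2 and C6 are both stereocentres in the product as drawn.

How high is the pass to this saddle point? Each number in a solvent rests on single points at the gas-phase geometries, in electronic energy at B3LYP-D3(BJ)/def2-SVP, and is set against the gas phase; the barrier is counted from the complex of the two partners; up to 0.5 kcal/mol counts as about the same. The calculation finds a barrier of 7.0 kcal/mol in the gas phase for this step. The methoxy group on C6 and the chlorine on C5 stay attached through the step. In acetonitrile the conductor-like model raises the barrier by 1.4 kcal/mol and SMD raises it by 0.9 kcal/mol. In toluene the conductor-like model raises the barrier by 0.7 kcal/mol and SMD raises it by 0.6 kcal/mol. The ketone group next to C6 is drawn unchanged in the product. Acetonitrile leaves the barrier 0.7 kcal/mol above where toluene leaves it, both in the conductor-like model. The charges are IAO charges. The labelled atoms are C5, N7 and O8 of the nitrile oxide and C2 and C6 of the ring, and at them C5-C2 and O8-C6 form, C2-C6 drops to a single bond, and C5-N7 goes from a triple bond to a double bond as drawn. At the transition state the labelled atoms bear 0.12 e less charge, signs aside, than at the reactant end of the path. Of every 100 steps computed alike whose labelled atoms bear over 0.10 e less charge, signs aside, at the transition state, acetonitrile in the conductor-like model lowers the barrier in 31, leaves it about the same in 36 and raises it in 33: this step is one of the 33 with the higher barrier; in SMD acetonitrile raises this step's barrier.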